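In `C=[C:7](/[C:9](C)=[CH:2]\C)[NH2:6]>>C=[C:7]1[C-:9](C)[C@H:2](C)[NH2+:6]1`, an amino group is drawn on C7, beside a methylene end, and C7 is joined to C9, which carries a methyl group and a double bond to C2; C2 carries one hydrogen and another methyl group.

A class here gathers steps in which the same bonds change; in this step a carbon-nitrogen bond forms and a carbon-carbon double bond becomes a single bond; its fellow members are steps that start from one molecule, from a public data set, recomputed here. Of a structure only the changing bonds, and which of them have an atom in common, decide on membership; 10 non-hydrogen atoms is the largest member's size.

The reactant is a neutral open-chain diene: the methylene carbon and C7 share one double bond, C9 and C2 share the other, and the single bond C7-C9 links the two. Its nitrogen, N6, carries two hydrogens and is bonded to C7 alone. N6 and C2 are the two ends of the chain N6, C7, C9, C2. The new bond N6-C2 forms between these ends and closes a four-membered ring of N6, C2, C9 and C7. C9-C2 drops to a single bond. In the product, N6 bears two hydrogens and a formal positive charge, and C9 bears its methyl group and a formal negative charge. These two atoms stand opposite each other in the ring, and the molecule as a whole is neutral. C2 is the one stereocentre drawn in the product, and the methylene end stands outside the ring on C7.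

Measured from the minimum at the reactant end of the path, the two barriers share one level, B3LYP-D3(BJ)/def2-SVP, which also gave geometries and harmonic frequencies; the gas counts as ideal, 1 atm, 298.15 K; in this class one molecule passes through the saddle point. To the electronic barrier are added the changes in zero-point energy and thermal enthalpy and the entropy term, which is minus the temperature times the change in entropy. A correction of -1.3 kcal/mol leads from this step's barrier of 67.8 kcal/mol in electronic energy to 66.5 kcal/mol in free energy. Four in five of 77 counted steps of the class show a correction from -2.6 kcal/mol to 0.0 kcal/mol, median -1.3 kcal/mol; this step's correction lies inside that range. The rule to carry over: electronic barrier less 1.3 kcal/mol gives the barrier in free energy, within 1.3 kcal/mol for at least four in five counted steps. 67.8 kcal/mol less 1.3 kcal/mol leaves 66.5 kcal/mol; computed: 66.5 kcal/mol; the gap, 0.0 kcal/mol, lies inside the margin.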